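Every atom keeps its bonds on both sides of the step, and the end drawing repeats the start drawing. Only the groups on the amide nitrogen trade places. I have a pair of molecules to read. Molecule A is `c1c(ccc(c1)F)[C@@]1(N2CCC/C(C2=NO1)=C\c1ccc(c(c1)OC)-n1cnc(c1)C)[CH2:3][N:1]([C:4](=[O:6])[CH3:2])[CH3:5]`. Molecule B is `O=C(C1=C[C@@H]([C@@H](NC(C)=O)[C@H]([C:8](=[O:11])[N:7]([CH3:9])[CH2:10]CC)O1)N=C(N)N)O`. In each the step is a turn about the bond from carbon to nitrogen of a tertiary amide. I want to be clear about my numbers before I use them. Geometries and energies come from the neural network potential OrbMol v2. I look at the moving part first. Here the pair share a frame. Each amide nitrogen carries a carbonyl carbon, a methyl group and a methylene group. In molecule A these are C4, C5 and C3 on N1. In molecule B they are C8, C9 and C10 on N7. The carbonyl oxygen is O6 in molecule A and O11 in molecule B. Now the differences. C4 carries the methyl group C2, while C8 carries a ring carbon that sits beside the ring oxygen. C3 leads to a ring carbon bearing an oxygen, a nitrogen and a fluorophenyl ring. C10 leads only to an ethyl chain. I look further out. Molecule A has a fused ring system with a benzylidene arm, a methoxy group and a methylimidazole ring. Molecule B has a carboxylic acid, a guanidine group and an acetylamino group on its ring. The molecules differ in more than the groups next to the axis. I take molecule A first. I use O6 as my marker. Before the turn C3 of molecule A stands on the side of O6, and after the turn C5 does. I follow the torsions next. Before the turn the torsion angle O6-C4-N1-C3 of molecule A is about 5°, at the saddle point 65°, after the turn about 180°. The torsion O6-C4-N1-C5 of molecule A moves from about 175° through -74° at the transition state to about -5°. At the saddle point C3 and C5 of molecule A straddle the carbonyl plane and lean toward O6. Now I check the axis itself. C4-N1 of molecule A reads 1.44 Å in the transition state, against 1.36 Å before the turn and 1.37 Å after the turn. I turn to the nitrogen. Before the turn the angle sum at N1 of molecule A is 359°, at the transition state about 345°, after the turn 360°. The neighbours of C4 come after that. C4-O6 of molecule A moves from 1.22 Å through 1.20 Å in the transition structure to 1.22 Å. C4-C2 of molecule A is 1.51 Å before the turn, 1.50 Å at the transition state and 1.52 Å after the turn. Now the energy. Energies are gas-phase electronic energy, counted from the starting minimum. I read off a saddle point 24.5 kcal/mol above the start for molecule A. Each barrier comes from one starting conformer only. The end of molecule A lies 4.1 kcal/mol above the start. I also note 20.4 kcal/mol for the reverse step of molecule A. Molecule B is next, and I use O11 as my marker. The side of O11 of molecule B is held by C9 before the turn and by C10 after the turn. The axis gets the same check. C8-N7 of molecule B goes from 1.35 Å before the turn to 1.42 Å at the saddle point and to 1.35 Å after the turn. I find a barrier of 15.1 kcal/mol for molecule B. End minus start of molecule B comes to 0.4 kcal/mol, and the two count as level. Now a word on what stands behind these values. The potential approximates ωB97M-V in def2-TZVPD. I also mark the limits of the search. A single saddle point was found per molecule, and others may exist. I set the pair side by side. Which barrier is higher? Molecule A has the higher barrier, 9.4 kcal/mol above that of molecule B.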